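`C=C(O)[O:7][CH2:6][O:4][CH2:3]C`

A: The atoms that change bonds make a ring of four: C3, O4, C6 and O7. The reactant is `C=C(O)[O:7][CH2:6][O:4][CH2:3]C`. In it O7 holds the methylene C6, C6 holds O4, and O4 holds C3, the methylene of the ethyl group.
B: And the products?
A: `[O:4]=[CH2:6]` and `C=C(O)[O:7][CH2:3]C`. Set side by side with the reactant, C3-O7 forms, C3-O4 breaks and C6-O7 breaks. C6-O4 rises to a double bond.
B: So the ethyl carbon changes one oxygen for the other, and C6 leaves with O4. What sits next to the ring?
A: O7 is bonded to an alkene carbon that also bears a hydroxyl group. C3 bears a methyl group. C6 has only its two hydrogens.
B: Then my questions. How long are the three forming and breaking bonds at the saddle point, and which of them has changed furthest?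

The RGD1 data set reports no path followed from this saddle point at a DFT level; it assigned the saddle point to this reaction with a trained classifier. The saddle point and the energies are the set's: electronic energies at B3LYP-D3/TZVP in the gas phase, each side as the set optimised it, each molecule on its own. Ours, at B3LYP-D3(BJ)/def2-SVP on the set's geometries, are the bond orders (Wiberg, IAO basis) and the IAO charges.

A: The optimised saddle point has 2.24 Å for C3-O7 and 2.32 Å for C3-O4 and 1.73 Å for C6-O7 at the transition state.
B: C3 stands between two oxygens there. What bond order does it keep to each?
A: The computed values are a bond order of 0.30 for C3-O7 and a bond order of 0.29 for C3-O4.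
B: And the shares of change?
A: On the two bonds at C3: C3-O7 has made 32% of its change in bond order, and C3-O4 has made 69% of its change in bond order. On the bond at the methylene: C6-O7 has made 42% of its change in bond order.
B: How do the two breaking bonds compare?
A: At the transition state, C6-O7 is less advanced than C3-O4. For the bond that becomes the carbonyl, the analysis shows a bond order of 1.44 for C6-O4 at the transition state.
B: Does the saddle point look like either side?
A: The three forming and breaking bonds have made 47% of their change in bond order on average, and this is a central transition state.
B: How high is the climb?
A: The calculation finds a 70.3 kcal/mol barrier above the reactant.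
B: And the two sides against each other?
A: The step comes with a reaction energy of 13.5 kcal/mol.
B: The way back?
A: For the back reaction there is a 56.8 kcal/mol reverse barrier above the separate products.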